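`c1cc(c2[c:2]([OH:7])[c:5](-[c:10]3[c:1]([OH:3])c4c(OC)cccc4c[cH:9]3)[cH:4]cc2c1)OC`

The bond C10-C5 is the part that moves, the single link between the naphthalene halves of this molecule, and your question is what it costs to carry one half past the other. Here is the molecule: `c1cc(c2[c:2]([OH:7])[c:5](-[c:10]3[c:1]([OH:3])c4c(OC)cccc4c[cH:9]3)[cH:4]cc2c1)OC` No bond forms or breaks: this is a rotation about the bond that joins two aromatic rings, through the flat form. Of the four atoms beside the axis, C9 bears a hydrogen, C1 bears a hydroxy group, C4 bears a hydrogen and C2 bears a hydroxy group. OrbMol v2 (a neural network potential) supplied energies and geometries.

A forecaster studied the drawing and reasoned like this. With a single hydroxy group beside the axis on each half, the molecule seemed to behave like a biphenyl, not like a crowded binaphthyl with fused rings pressing on the axis. The forecaster chose the favourable flat form, in which each hydroxy oxygen meets a ring hydrogen and the oxygens stay apart. Each hydroxy hydrogen was pictured turned away from the axis, held in a strong hydrogen bond to the neighbouring methoxy oxygen, which left oxygen lone pairs facing the other ring in a compact, even slightly attractive contact. The methoxy group was thought to push the hydroxy oxygen a little toward the axis, adding some strain, while regained conjugation between the rings offset part of the repulsion. The barrier was therefore placed only modestly above that of plain biphenyl. At the start, the ortho oxygens were taken to push the twist past the biphenyl value, to a moderate angle, with no hydrogen bond between the rings needed.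

Here is what the calculation found. At the transition state C1 faces C4 and C9 faces C2. At the saddle point the twist of one ring against the other comes to 0°; it is about 55° in the first minimum and about 60° in the second minimum. On the edge where C1 faces C4, the closest contact at the transition state is O3···H4 at 1.91 Å. At the transition state, where C9 meets C2, H9···O7 is down to 1.91 Å. The angle C10-C5-C2 moves from 121° in the first minimum to 124° at the saddle point and to 121° in the second minimum. C10-C5 runs from 1.49 Å through 1.51 Å at the transition state to 1.49 Å. The potential imitates ωB97M-V/def2-TZVPD.

Now for the cost of the passage. The scale is gas-phase electronic energy, from the starting minimum, unless noted. The passage has an 11.0 kcal/mol barrier in electronic energy. The barrier is that of a single initial conformer. It also carries a barrier of 11.8 kcal/mol in free energy at 298 K, Grimme's treatment of low modes. The end lies at 0.0 kcal/mol in electronic energy against the start, which counts as level. In free energy at 298 K, the end minus the start is 0.0 kcal/mol. For the barrier in electronic energy the forecast was 4.0 kcal/mol, 7.0 kcal/mol too low. The guess of 52° for the twist at the start was about 3° too narrow. Only this passage was computed, not the one that brings C1 past C2.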